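The forecaster thought, on seeing the two structures, of an exchange of two oxygen substituents between neighbouring carbons. What has to be known before such a thought can be weighed? The structures themselves come before anything else. The reactant is `C[CH:4]([O:5]O)[CH2:7][O:8]N` and the product is `C[CH:4]([O:8]N)[CH2:7][O:5]O`. In the reactant C4 bears a methyl group and the hydroperoxy oxygen O5, and C7 is a methylene carbon that bears the aminooxy oxygen O8. In the product the two oxygens have changed places. Four bonds are involved: C4-O8 forms, C7-O5 forms, C4-O5 breaks, and C7-O8 breaks. The reacting atoms C4, O5, C7 and O8 make up a ring of four atoms at the transition state. No hydrogen changes its place between the two drawn structures.

How high did the forecaster think the barrier would be? The forecaster pictured both oxygens only partly bonded in the four-membered arrangement, with the carbons expected to take on positive character and the oxygens negative character. The forecaster judged that neither oxygen group could do much to steady such carbons, and it thought that the methyl group on C4 would help that centre only slightly. It reasoned further that the heteroatom attached to each oxygen would pull density away and should make both oxygens poorer migrating groups. The forecaster concluded that the barrier would be very high for a single step of a neutral molecule.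

Where would the transition state lie between the two sides? The forecaster reasoned that reactant and product would differ only in which oxygen is attached to which carbon, so it expected them to be close in energy and the transition state to be central. What of the lengths at C4? The forecaster expected the breaking and the forming carbon-oxygen bond to be stretched to a like degree. It guessed that C4-O5 would be the slightly shorter of the two, because it thought that C4 would keep its departing oxygen a little longer.

Now the calculation, and geometry is the thing to ask for at the outset. The saddle point shows lengths of 2.00 Å for C4-O8 and 1.99 Å for C7-O5 and 2.04 Å for C4-O5 and 1.94 Å for C7-O8 at the transition state. A length alone does not tell how much bonding remains, so a second measure is needed, and its meaning has to be fixed: the charges are IAO charges and the bond orders are of Wiberg's kind, in the IAO basis, at B3LYP-D3(BJ)/def2-SVP on the data set's geometries. For the two forming bonds, the bond order of C4-O8 at the transition state, 0.35, and that of C7-O5, 0.36, are about the same. For the two breaking bonds, the bond order of C7-O8 at the transition state, 0.40, is larger than that of C4-O5, 0.31. On how far each forming bond has changed: C4-O8 stands at 35% of its change in bond order at the transition state, and C7-O5 stands at 37% of its change in bond order. On the breaking bonds: C4-O5 stands at 69% of its change in bond order, and C7-O8 stands at 61% of its change in bond order. Over the whole ring, the four forming and breaking bonds have made 50% of their change in bond order on average. The calculation also gives a synchronicity of 0.81 at the transition state. Do the charges show the separation that was pictured? The carbons carry 0.15 e on C4 at the transition state and -0.02 e on C7. The oxygens carry -0.37 e on O5 and -0.43 e on O8.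

An energy means nothing until its convention is stated: what follows is electronic energy at B3LYP-D3/TZVP in the gas phase wherever nothing else is named, with each barrier counted from the reactant as the data set optimised it on its own. The energies are the RGD1 data set's own, at B3LYP-D3/TZVP; the set assigned the saddle point to this reaction with a trained classifier and reports no path followed from it at a DFT level; bond orders and charges are ours, at B3LYP-D3(BJ)/def2-SVP on the data set's geometries. The calculation gives a 69.5 kcal/mol barrier in electronic energy at B3LYP-D3/TZVP in the gas phase (above the reactant as the data set optimised it on its own). How do the two sides compare? The calculation gives a reaction energy of -0.1 kcal/mol in electronic energy at B3LYP-D3/TZVP in the gas phase (between the molecules of the two sides, each as the data set optimised it on its own). For the way back it gives a reverse barrier of 69.6 kcal/mol in electronic energy at B3LYP-D3/TZVP in the gas phase (above the product as the data set optimised it on its own).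

What remains is the reckoning, item by item. On the barrier: the blind forecast of 55.0 kcal/mol for the barrier in electronic energy at B3LYP-D3/TZVP in the gas phase (above the reactant as the data set optimised it on its own) lies 14.5 kcal/mol under the calculated value. On the place of the transition state: the blind forecast that the transition state would be central holds: the transition state is central. On the forming bond at C4: the blind forecast of 2.03 Å for C4-O8 at the transition state is 0.03 Å longer than the calculated value and counts as a hit. On the breaking bond at C4: the forecast of 1.98 Å for C4-O5 is 0.06 Å shorter than the calculated value and counts as a hit.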